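How does this alpha-oxoketene join up with the methoxy alkyne, and which new bond forms first?

Let us read the drawing: `CC(C)C[C:7]([C:1](C)=[O:4])=[C:6]=[O:5].CO[C:10]#[CH:3]>>CO[c:10]1[o:4][c:1](C)[c:7](CC(C)C)[c:6](=[O:5])[cH:3]1`. On the ketene partner, C7 carries the isobutyl chain and is doubly bonded to C6. C6 is the central ketene carbon and bears O5. C7 is also joined to C1, which bears a methyl group and is doubly bonded to O4. On the alkyne, C10 bears the methoxy group, C3 bears the hydrogen, and a triple bond joins the two.

As drawn, from left to right, this step is a [4+2] cycloaddition of an alpha-oxoketene with an alkyne to a 4H-pyran-4-one.

Two bonds form, O4-C10 and C6-C3. The chain O4, C1, C7, C6 and the pair C10, C3 make up the new ring. The drawn product ring has six atoms.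

From the structures alone, C6 should be a strong electrophile. The forecaster reasoned that the cumulated carbonyl and the conjugated acetyl group would both activate it. It reasoned that the methoxy oxygen would push electron density toward C3. The forecaster expected C3 to attack C6 as the dominant bonding event. It expected O4 to capture C10 only then. The forecaster pictured a zwitterion-like region behind the transition state, and it expected the descent to look like two stages. The transition state should be early, with C6-C3 partly formed and O4-C10 still long. The same electronic match should keep the barrier above the complex modest.

Now to the calculation. Energies are given in electronic energy at B3LYP-D3(BJ)/def2-SVP in the gas phase, unless something else is named, and a barrier is counted from the complex of the two partners. Bond orders are Wiberg bond orders in the IAO basis.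

Where does the transition state lie? The transition state comes at 19% of the stretch of the path in which the bonds change. Reaching it takes a barrier in electronic energy above the complex of the two partners at B3LYP-D3(BJ)/def2-SVP in the gas phase that comes to 13.2 kcal/mol. Beside it stands a barrier in electronic energy above the complex of the two partners at ωB97M-V/def2-TZVP//B3LYP-D3(BJ)/def2-SVP in the gas phase that comes to 18.0 kcal/mol. As for the height, the blind forecast of 12.0 kcal/mol for the barrier in electronic energy above the complex of the two partners at B3LYP-D3(BJ)/def2-SVP in the gas phase was 1.2 kcal/mol too low, which counts as a hit. The blind forecast that the transition state would be early holds: judged by how far the bond changes have come, the transition state is early.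

Watch C6-C3 and O4-C10 on the path: 25% into the stretch of the path in which the bonds change, the electronic energy at B3LYP-D3(BJ)/def2-SVP in the gas phase stands at 12.8 kcal/mol above the complex of the two partners; O4-C10 is 2.57 Å long (bond order 0.04), C6-C3 is 1.97 Å long (0.42).

Do the two bonds change at one moment or in sequence? The blind forecast that C6-C3 would change before O4-C10 along the path holds: along the path O4-C10 lags behind C6-C3. In numbers, C6-C3 reaches half of its change at 32% of the stretch of the path in which the bonds change, and O4-C10 reaches half of its change at 70% of that stretch.

And the shape of the whole path? The blind forecast that the path would run in two stages does not hold: along the path the bonds change in one stage.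

The same two bonds, O4-C10 and C6-C3, come up again: 98% into the stretch of the path in which the bonds change, the electronic energy at B3LYP-D3(BJ)/def2-SVP in the gas phase stands at 50.8 kcal/mol below the complex of the two partners; O4-C10 is 1.44 Å long (bond order 0.99), C6-C3 is 1.47 Å long (1.07). The point at 98% of that stretch is not the path's end: its energy stands 19.1 kcal/mol above the minimum at the product end of the path. The calculation gives a reaction energy in electronic energy between the minima at the two ends of the path at B3LYP-D3(BJ)/def2-SVP in the gas phase that comes to -69.9 kcal/mol.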